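The question is how high the barrier of the step `C[C@@H:1]1[CH:9]=[C:8](c2ccccc2F)[CH2:4][N:7]=[N:5]1>>C/[CH:1]=[CH:9]/[C:8](c1ccccc1F)=[CH2:4].[N:7]#[N:5]` stands, how long its two breaking bonds are at the transition state, and where that transition state lies along the path.

The forecaster could see the structures, the bonds that change, the level, the medium and what was asked, and it could see no number of the calculation. The reactant `C[C@@H:1]1[CH:9]=[C:8](c2ccccc2F)[CH2:4][N:7]=[N:5]1` is a six-membered ring of C1, C9, C8, C4, N7 and N5. C1 carries the methyl group, C8 carries the fluorinated aryl ring, and C4 is a methylene. N5 is bonded to C1 and N7 to C4, and N7 and N5 share a double bond, as do C9 and C8. As drawn, from left to right, this step is a retro-Diels-Alder loss of dinitrogen from a 3,6-dihydropyridazine to a diene. The products are the diene `[CH2:4]=[C:8](/[CH:9]=[CH:1]/C)c1ccccc1F` and dinitrogen `[N:7]#[N:5]`. C1-N5 and C4-N7 break. C1-C9 and C8-C4 each rise to a double bond, C9-C8 drops to a single bond, and N7-N5 leaves as the triple bond of dinitrogen.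

The forecaster reasoned that the stability of the nitrogen triple bond and the entropy released as one molecule becomes two should drive this loss of dinitrogen strongly. The forecaster argued that so strong a drive should push the transition state toward the reactant side, so it expected an early transition state. It expected the two carbon-nitrogen bonds to be only moderately stretched there. The forecaster judged that C1 with its methyl group should hold N5 more weakly than the methylene C4 holds N7. It expected C1-N5 to be the longer of the two at the transition state. The forecaster judged the barrier from the well-matched orbitals of a six-electron transition state, and it thought the ring would pay a small conformational cost.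

Barriers are counted from the reactant at its lowest located minimum; unless something else is named they are given in free energy (low modes after Grimme, 1 atm), in the gas phase, at ωB97M-V/def2-TZVP//B3LYP-D3(BJ)/def2-SVP. For the overall change, the calculation finds a reaction energy of -50.2 kcal/mol in free energy (low modes after Grimme, 1 atm) between the separate, relaxed molecules of the two sides at ωB97M-V/def2-TZVP//B3LYP-D3(BJ)/def2-SVP in the gas phase. The climb to the transition state comes out as a barrier of 11.3 kcal/mol in free energy (low modes after Grimme, 1 atm) above the reactant at its lowest located minimum at ωB97M-V/def2-TZVP//B3LYP-D3(BJ)/def2-SVP in the gas phase. The blind forecast of 26.0 kcal/mol for the barrier in free energy (low modes after Grimme, 1 atm) above the reactant at its lowest located minimum at ωB97M-V/def2-TZVP//B3LYP-D3(BJ)/def2-SVP in the gas phase was 14.7 kcal/mol too high.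

The bond at the methyl-bearing carbon comes next. The path starts from C1-N5 measuring 1.52 Å at the reactant end of the path and arrives at C1-N5 measuring 1.89 Å at the transition state. The forecast of 2.12 Å for C1-N5 was 0.23 Å too long. On the methylene side the optimised structures have C4-N7 measuring 1.50 Å at the reactant end of the path and C4-N7 measuring 1.77 Å at the transition state. The forecast of 2.02 Å for C4-N7 was 0.25 Å too long. Set side by side at the saddle point, C1-N5 at the transition state, 1.89 Å, is longer than C4-N7, 1.77 Å.

The remaining question is how far the bonds have changed at that point. The bond orders are of Wiberg's kind, in the IAO basis and the charges are IAO charges, at B3LYP-D3(BJ)/def2-SVP. Along the path the bonds change in one stage, with a synchronicity of 0.89 at the transition state. The two breaking bonds show C1-N5 with a bond order of 0.54 at the transition state and C4-N7 with a bond order of 0.64. The carbon chain shows C1-C9 with a bond order of 1.29, C8-C4 with a bond order of 1.23 and C9-C8 with a bond order of 1.51. Between the nitrogens stands N7-N5 with a bond order of 2.34. C1-N5 has covered 42% of the way to its product bond order, and C4-N7 has covered 34% of the way to its product bond order. On average the two breaking bonds stand at 38% of their change in bond order. The blind forecast that the transition state would be early holds: the transition state is early.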